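The ring of atoms in which the bonds change is the place to begin, and the reaction as drawn marks it out: `C[C:5](c1ccccc1)=[N+:6]=[N-:2].FC(F)(F)[C:1]#[CH:4]>>C[C@@:5]1(c2ccccc2)[N:6]=[N:2][CH:4]=[C:1]1C(F)(F)F`. C5, N6 and N2 come from the diazo compound, C1 and C4 from the alkyne, and at the transition state these reacting atoms form a ring of five atoms. The step drawn here, read from left to right, is a 1,3-dipolar cycloaddition of a diazo compound to an alkyne. C5 carries a methyl and a phenyl group, C1 carries the trifluoromethyl group, and C4 carries a hydrogen. Two bonds form, and C5-C1 and N2-C4 are the new bonds that close the ring. In the drawing, C5-N6 drops to a single bond, and C1-C4 goes from the triple bond of the alkyne to the double bond of the product.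

How high does the saddle point of this step stand above the two starting molecules? One and the same saddle point can be quoted as several numbers, all of them correct, so which energy is meant when someone speaks of the barrier?

What follows is electronic energy at ωB97M-V/def2-TZVP on geometries from B3LYP-D3(BJ)/def2-SVP in the gas phase, with each barrier counted from the separated molecules, wherever nothing else is named. On this convention the step has a 9.8 kcal/mol barrier at ωB97M-V/def2-TZVP//B3LYP-D3(BJ)/def2-SVP in the gas phase, in electronic energy, above the separated molecules.

Zero-point energy is the next term, and with it the step has a 10.6 kcal/mol barrier at ωB97M-V/def2-TZVP//B3LYP-D3(BJ)/def2-SVP in the gas phase, in electronic energy with zero-point energy, above the separated molecules. At the geometry level the comparison runs the same way: the barrier, counted from the separated molecules, moves by 0.8 kcal/mol when electronic energy with zero-point energy takes the place of electronic energy at B3LYP-D3(BJ)/def2-SVP in the gas phase: the two values count as about the same. Enthalpy comes next, and the calculation places it at a 10.2 kcal/mol barrier at ωB97M-V/def2-TZVP//B3LYP-D3(BJ)/def2-SVP in the gas phase, in enthalpy, above the separated molecules. The barrier, counted from the separated molecules, moves by 0.4 kcal/mol when enthalpy takes the place of electronic energy at B3LYP-D3(BJ)/def2-SVP in the gas phase: the two values count as about the same.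

The quantity that enters the rate constant is the difference between the transition state and the separated reactants in their standard state, with all thermal terms counted in. For this step the calculation arrives at a 22.9 kcal/mol barrier at ωB97M-V/def2-TZVP//B3LYP-D3(BJ)/def2-SVP in the gas phase, in free energy (harmonic, 1 atm), above the separated molecules. The barrier, counted from the separated molecules, rises by 13.1 kcal/mol when free energy (harmonic, 1 atm) takes the place of electronic energy at B3LYP-D3(BJ)/def2-SVP in the gas phase.

The treatment of the low modes is the next choice, and it brings a 24.0 kcal/mol barrier at ωB97M-V/def2-TZVP//B3LYP-D3(BJ)/def2-SVP in the gas phase, in free energy (low modes after Grimme, 1 atm), above the separated molecules. The standard state is the last entry, with a 21.0 kcal/mol barrier at ωB97M-V/def2-TZVP//B3LYP-D3(BJ)/def2-SVP in the gas phase, in free energy (harmonic, 1 M), above the separated molecules for the harmonic treatment and a 22.1 kcal/mol barrier at ωB97M-V/def2-TZVP//B3LYP-D3(BJ)/def2-SVP in the gas phase, in free energy (low modes after Grimme, 1 M), above the separated molecules for the low modes after Grimme.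

Where does the step lead? It leads to the ring drawn as `C[C@@]1(c2ccccc2)N=NC=C1C(F)(F)F`. The path ends with a -52.8 kcal/mol reaction energy at ωB97M-V/def2-TZVP//B3LYP-D3(BJ)/def2-SVP in the gas phase, in electronic energy, between the minima at the two ends of the path. Its counterpart is a -46.9 kcal/mol reaction energy at B3LYP-D3(BJ)/def2-SVP in the gas phase, in electronic energy, between the minima at the two ends of the path.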